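I start from the structures: `CC[CH:2]([N:9]=[CH2:1])[CH:7]=O>>CC/[CH:2]=[N:9]/[CH2:1][CH:7]=O`.

The forecaster thought of a formyl carbon shifting across three atoms. I check that against the drawing. In the reactant, C2 carries the ethyl group, N9 and C7. C7 is the aldehyde carbon, with its oxygen and its hydrogen. N9 is double-bonded to C1, a methylene end. In the product, C7 is attached to C1. C2 still carries the ethyl group and is now double-bonded to N9. So C7-C2 breaks. C1-C7 forms. C2-N9 rises to a double bond. C1-N9 drops to a single bond. No bond to hydrogen changes. Neither drawn molecule has a ring. That settles what has to happen. How it happens is the next question.

I follow the forecaster's route to a barrier. The forecaster pictured a bridged arrangement with C7 partly bonded to C2 and C1 at once. It reasoned that the carbon-oxygen π system of the aldehyde could take up electron density from the nitrogen lone pair. That help should lower the cost of the shift. The forecaster judged the geometry of a three-atom carbon shift poor all the same. It expected C7 to stand far from both partners. From that balance the forecaster guessed a figure for the barrier.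

Then the two ends of the step. The forecaster reasoned that each side had one aldehyde and one imine. It expected the product imine to be a little more stable. The forecaster concluded that the reaction would be close to thermoneutral. With the ends so close, the transition state should be central and roughly symmetric in its partial bonds. The forecaster guessed C7-C2 as the longer of the two, since the partial bond at the ethyl-bearing C2 should be the weaker.

Now I turn to the calculation, one item at a time. Geometry comes before energy. The calculation locates a saddle point with a single imaginary frequency of 1045i cm-1. C1-C7 makes up 54% of the stretching of the two forming and breaking bonds in the imaginary mode, and C7-C2 makes up 46% of the stretching of the two forming and breaking bonds in the imaginary mode. So the motion involves both bonds.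

I take the bond that breaks. The path opens with C7-C2 at 1.52 Å at the reactant end of the path. The optimised saddle point has C7-C2 at 2.09 Å at the transition state. The forecast of 2.20 Å for C7-C2 was 0.11 Å too long, which counts as a hit.

Now the bond that forms. The far end of the path has C1-C7 at 1.52 Å at the product end of the path. The saddle point has C1-C7 at 2.09 Å at the transition state. The forecast of 2.15 Å for C1-C7 was 0.06 Å too long, which counts as a hit. Side by side, C1-C7 at the transition state, 2.09 Å, and C7-C2, 2.09 Å, are about the same.

Energy is next, and I fix the terms before I quote any: barriers are counted from the minimum at the reactant end of the path; unless something else is named they are given in electronic energy, in the gas phase, at ωB97M-V/def2-TZVP//B3LYP-D3(BJ)/def2-SVP. I begin with the two ends. Here comes a reaction energy of -3.3 kcal/mol in electronic energy between the minima at the two ends of the path at ωB97M-V/def2-TZVP//B3LYP-D3(BJ)/def2-SVP in the gas phase.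

Now the climb itself. Keeping the structures of the saddle point and of the minima on both sides as B3LYP-D3(BJ)/def2-SVP gave them, the barrier in electronic energy above the minimum at the reactant end of the path in the gas phase is 67.1 kcal/mol at B3LYP-D3(BJ)/def2-SVP, 69.3 kcal/mol at M06-2X/def2-TZVP and 71.0 kcal/mol at ωB97M-V/def2-TZVP. The blind forecast of 50.0 kcal/mol for the barrier in electronic energy above the minimum at the reactant end of the path at ωB97M-V/def2-TZVP//B3LYP-D3(BJ)/def2-SVP in the gas phase was 21.0 kcal/mol too low.

One question is left: the look of the transition state. For that I need bonding and charge, and charges are IAO charges and bond orders are Wiberg bond orders in the IAO basis, at B3LYP-D3(BJ)/def2-SVP. At the saddle point I find a bond order of 0.41 for C1-C7 at the transition state and a bond order of 0.39 for C7-C2. The two links to nitrogen stand at a bond order of 1.36 for C2-N9 and a bond order of 1.36 for C1-N9.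

I check the charges on the two end carbons, each beside its starting value. For C1 I find -0.10 e on C1 at the reactant end of the path and -0.25 e on C1 at the transition state. For C2 I find -0.04 e on C2 at the reactant end of the path and -0.07 e on C2 at the transition state.

Then I measure the progress of the two bonds. C1-C7 has covered 41% of the way to its product bond order, and C7-C2 has covered 60% of the way to its product bond order. On average the two forming and breaking bonds stand at 51% of their change in bond order. Along the path the bonds change in one stage. The blind forecast that the transition state would be central holds: this is a central transition state.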